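`N[C:1](N)([CH:3]=O)[CH3:7]`

Read off the drawing first: C1 carries two amino groups, and its other two neighbours are C3, the carbon of a formyl group, and C7, the carbon of a methyl group: `N[C:1](N)([CH:3]=O)[CH3:7]>>N[C:1](N)=[CH2:7].O=[CH2:3]`. What changes in this step is this: a carbon-hydrogen bond forms, a carbon-carbon bond breaks, a carbon-hydrogen bond breaks and a carbon-carbon single bond becomes a double bond; the class of this step holds steps that start from one molecule, taken from two public data sets and computed anew, that share one pattern of such changes with it. In the steps of one class the same bonds change and the same ones share an atom; the members have at most 10 non-hydrogen atoms. The reactant is an aldehyde whose carbon next to the carbonyl, C1, bears no hydrogen. C3 bears the carbonyl oxygen and one hydrogen, and C1-C3 is its only bond to another carbon. C7 bears three hydrogens, one of them H7, and C1 is its only heavy neighbour. One molecule splits into two here. H7 changes carbons: C7-H7 breaks and C3-H7 forms, in the same step. C1-C3 also breaks, which cuts the formyl carbon off from C1. C1-C7 rises to a double bond. At the saddle point the reacting atoms C1, C3, H7 and C7 form a ring of four atoms. The new molecules are formaldehyde, where C3 now bears two hydrogens besides its oxygen, and an alkene with both amino groups on C1 and a methylene end at C7. Both barriers are electronic energies in the gas phase, counted from the minimum at the reactant end of the path, on geometries from B3LYP-D3(BJ)/def2-SVP. Between B3LYP/def2-SVP and B3LYP-D3(BJ)/def2-SVP this step's barrier moves by +0.3 kcal/mol: from 75.4 kcal/mol to 75.7 kcal/mol. In its class, 309 steps computed alike, the same change comes to -0.2 kcal/mol in the median and to between -0.6 kcal/mol and +0.3 kcal/mol in eight of ten: this step lies at the upper edge of that span. In the median the class hardly moves, by -0.2 kcal/mol: what matters is the allowance; the barrier at B3LYP-D3(BJ)/def2-SVP of a next step computed alike is estimated by its barrier at B3LYP/def2-SVP with the class's median added, give or take 0.5 kcal/mol: eight of ten or more of the counted steps lay inside. This step's own barriers, 75.4 kcal/mol at B3LYP/def2-SVP and 75.7 kcal/mol at B3LYP-D3(BJ)/def2-SVP, differ by 0.3 kcal/mol; the class's median added gives a sum of 75.2 kcal/mol, 0.5 kcal/mol away: within the allowance; for this one step adding the median widens the miss. This step is one of the 309 steps counted.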